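New bonds to make in `F[C:7]([CH:6]=[CH2:3])=[CH2:9].C[C:2](c1ncco1)=[S:4]>>C[C@@:2]1(c2ncco2)[CH2:3][CH:6]=[C:7](F)[CH2:9][S:4]1`: C3-C2 and C9-S4. In the same step C2-S4 drops to a single bond, C3-C6 and C7-C9 each drop to a single bond, and C6-C7 rises to a double bond. The ring closed in `C[C@@:2]1(c2ncco2)[CH2:3][CH:6]=[C:7](F)[CH2:9][S:4]1` holds C2, C3, C6, C7, C9 and S4, six atoms, with the fluorine on C7 and with the methyl group and the oxazole ring both on C2. The step drawn here, read from left to right, is a hetero-Diels-Alder reaction of a diene with a thiocarbonyl compound. At the saddle point the reacting atoms form a ring of six atoms, and the calculation has it as exo.

Note to self: "the barrier" of this one saddle point is several numbers, all correct. How high is it? Counted from what? How far does it move when the energies are redone on the same geometries at other levels? And what happens to it in a continuum solvent?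

Convention for everything below: unless something else is named, barriers are counted from the separated molecules and given in electronic energy, in the gas phase, at ωB97M-V/def2-TZVP//B3LYP-D3(BJ)/def2-SVP. The step has a 12.9 kcal/mol barrier at ωB97M-V/def2-TZVP//B3LYP-D3(BJ)/def2-SVP in the gas phase, in electronic energy, above the separated molecules.

Starting point next. Two partners can be counted from apart, or from the complex they form, which is a minimum of its own on the reactant side. The same saddle point then carries a 14.8 kcal/mol barrier at ωB97M-V/def2-TZVP//B3LYP-D3(BJ)/def2-SVP in the gas phase, in electronic energy, above the complex of the two partners. Worth writing down the gap between the two zeros at the level of the geometries as well. Counted from the complex of the two partners the barrier in electronic energy at B3LYP-D3(BJ)/def2-SVP in the gas phase is 3.2 kcal/mol higher than counted from the separated molecules. Keep basis-set superposition in mind: with a double-zeta basis, partners that sit close use each other's basis functions, so the complex and the saddle point both come out a few kcal/mol too low relative to the separated molecules.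

Now the level of theory. The geometries stay fixed here, and only the energy evaluation changes. With the saddle point and the minima on both sides kept as optimised at B3LYP-D3(BJ)/def2-SVP, the barrier in electronic energy above the separated molecules in the gas phase comes to 7.0 kcal/mol at B3LYP-D3(BJ)/def2-SVP, 10.6 kcal/mol at M06-2X/6-311+G(d,p), 5.0 kcal/mol at PBE0-D3(BJ)/def2-SVP, 13.1 kcal/mol at ωB97X-D/6-311+G(d,p) and 12.9 kcal/mol at ωB97M-V/def2-TZVP. Take the three shifts against the level of the geometries one at a time, and keep an eye on the sign of each. To begin, from B3LYP-D3(BJ)/def2-SVP to M06-2X/6-311+G(d,p)//B3LYP-D3(BJ)/def2-SVP the barrier, counted from the separated molecules, rises by 3.6 kcal/mol; both barriers are in electronic energy in the gas phase. Next, from B3LYP-D3(BJ)/def2-SVP to PBE0-D3(BJ)/def2-SVP//B3LYP-D3(BJ)/def2-SVP the barrier, counted from the separated molecules, falls by 2.0 kcal/mol; both barriers are in electronic energy in the gas phase. And the third: from B3LYP-D3(BJ)/def2-SVP to ωB97X-D/6-311+G(d,p)//B3LYP-D3(BJ)/def2-SVP the barrier, counted from the separated molecules, rises by 6.1 kcal/mol; both barriers are in electronic energy in the gas phase.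

What about the medium? Four continuum models, two for each of two solvents, each get a line. To start, the barrier, counted from the separated molecules, moves by 0.8 kcal/mol on the way from the gas phase into a conductor-like polarizable continuum model of acetonitrile, at B3LYP-D3(BJ)/def2-SVP, in electronic energy: the two values count as about the same. For the other model of that solvent, the barrier, counted from the separated molecules, moves by 0.7 kcal/mol on the way from the gas phase into the SMD (solvation model based on density) continuum model of acetonitrile, at B3LYP-D3(BJ)/def2-SVP, in electronic energy: the two values count as about the same. Then the second solvent: the barrier, counted from the separated molecules, moves by 0.4 kcal/mol on the way from the gas phase into a conductor-like polarizable continuum model of toluene, at B3LYP-D3(BJ)/def2-SVP, in electronic energy: the two values count as about the same. And its other model: the barrier, counted from the separated molecules, moves by 1.0 kcal/mol on the way from the gas phase into the SMD (solvation model based on density) continuum model of toluene, at B3LYP-D3(BJ)/def2-SVP, in electronic energy: the two values count as about the same.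

Where does the step lead? The path ends at the closed ring. The step has a -27.8 kcal/mol reaction energy at B3LYP-D3(BJ)/def2-SVP in the gas phase, in electronic energy, between the minima at the two ends of the path. It has a -33.4 kcal/mol reaction energy at ωB97M-V/def2-TZVP//B3LYP-D3(BJ)/def2-SVP in the gas phase, in electronic energy, between the minima at the two ends of the path.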